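`C[S:9]C.C[C:7](=[O:6])[O:2][OH:3]`

Two methyl groups sit on the reacting sulfur S9 of the sulfide `C[S:9]C`, and a methyl group, the doubly bonded oxygen O6 and the peroxide oxygen O2 sit on the carbon C7 of the peracid `C[C:7](=[O:6])[O:2][OH:3]`. The reaction as drawn is `C[S:9]C.C[C:7](=[O:6])[O:2][OH:3]>>C[S:9](C)=[O:3].C[C:7]([OH:6])=[O:2]`. The step drawn here, read from left to right, is an oxidation of a sulfide or thiophene at sulfur by a peracid.

Sulfur S9 bears nothing beyond its two methyl groups, and neither of its bonds to those carbons stands among the bonds that change. The bond from C7 to its methyl carbon likewise stays as drawn on both sides of the arrow. None of the four species carries a formal charge as drawn, and none contains a ring. From C7 a chain runs through O2 to O3, and O3 stands at the end of that chain, bonded to O2 and to H3 and to no other atom. Both of those bonds are lost: O3-O2 breaks and O3-H3 breaks. The new partner of O3 is the sulfur, as S9-O3 forms. Hydrogen H3 finds its new partner on the oxygen that started as the doubly bonded one, as H3-O6 forms. C7 keeps its three neighbours, but the bonds to two of them change: C7-O6 drops to a single bond and O2-C7 rises to a double bond. Sulfur S9 now bears O3 as a doubly bonded oxygen beside its two methyl groups, and C7 now bears the doubly bonded O2 and the hydroxyl oxygen O6.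

Barriers from the separated molecules, in electronic energy, in the gas phase, on geometries optimised at B3LYP-D3(BJ)/def2-SVP. From B3LYP-D3(BJ)/def2-SVP to B3LYP-D3(BJ)/def2-TZVP this step's barrier goes from 4.8 kcal/mol to 4.0 kcal/mol: by -0.8 kcal/mol. Eight of ten of the 56 steps of its class computed alike show a move between -0.8 kcal/mol and +2.1 kcal/mol, with a median of +0.6 kcal/mol: this step lies at the lower edge of that span. In eight of ten or more of these steps the class's median, added to the barrier at B3LYP-D3(BJ)/def2-SVP, gave the barrier at B3LYP-D3(BJ)/def2-TZVP to within 1.5 kcal/mol: on a next step of the class computed alike allow for that much. Held against this step: the sum, 5.4 kcal/mol, lies 1.4 kcal/mol from the barrier at B3LYP-D3(BJ)/def2-TZVP, 4.0 kcal/mol: inside the allowance.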